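`[H]/N=[CH:9]\[CH:1](O)[C:8](O)=[O:6]`

A: The bonds change in a ring of four atoms at the saddle point: C9, C1, C8 and O6. Here is the step, `[H]/N=[CH:9]\[CH:1](O)[C:8](O)=[O:6]>>[H]/N=[CH:9]\[O:6]/[C:8](O)=[CH:1]/O`.

B: Read it to me from the drawn structures.

A: In `[H]/N=[CH:9]\[CH:1](O)[C:8](=[O:6])O`, C1 carries a hydroxyl group, the imine carbon C9 and the carboxyl carbon C8. O6 is the carbonyl oxygen on C8. In `[H]/N=[CH:9]\[O:6]/[C:8](O)=[CH:1]/O`, C9 sits on O6. So the imine carbon moves from carbon to oxygen, across C8.

B: Bond by bond, please.

A: C9-O6 forms. C1-C9 breaks. C1-C8 rises to a double bond. C8-O6 drops to a single bond. The nitrogen and both hydroxyl groups keep their partners.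

B: Four changes, all inside the ring. How were the geometries found?

A: The saddle point and the minima on both sides were optimised at B3LYP-D3(BJ)/def2-SVP. The other two levels are single points on those geometries.

B: Then my questions are these. How high is the barrier at each level? What does each give for the reaction energy? How much does the barrier move when the level changes?

A: A convention before any energy: what follows is electronic energy at B3LYP-D3(BJ)/def2-SVP in the gas phase wherever nothing else is named, with each barrier counted from the minimum at the reactant end of the path.

B: Agreed. The barriers, then.

A: The calculation gives this: on the geometries optimised at B3LYP-D3(BJ)/def2-SVP, the saddle point's and those of the minima on both sides, the barrier in electronic energy above the minimum at the reactant end of the path in the gas phase comes to 71.7 kcal/mol at M06-2X/def2-TZVP, 72.1 kcal/mol at ωB97M-V/def2-TZVP and 67.8 kcal/mol at B3LYP-D3(BJ)/def2-SVP.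

B: And the energy of `[H]/N=C\O/C(O)=C/O` against `[H]/N=C\C(O)C(=O)O`, starting with the level of the geometries?

A: There the calculation gives a reaction energy of 24.3 kcal/mol in electronic energy between the minima at the two ends of the path at B3LYP-D3(BJ)/def2-SVP in the gas phase.

B: And the two single-point levels, in the order you used for the barriers?

A: One gives a reaction energy of 23.3 kcal/mol in electronic energy between the minima at the two ends of the path at M06-2X/def2-TZVP//B3LYP-D3(BJ)/def2-SVP in the gas phase. The other gives a reaction energy of 26.0 kcal/mol in electronic energy between the minima at the two ends of the path at ωB97M-V/def2-TZVP//B3LYP-D3(BJ)/def2-SVP in the gas phase.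

B: Now the shifts of the barrier against the level of the geometries, same order.

A: According to the calculation, going from B3LYP-D3(BJ)/def2-SVP to M06-2X/def2-TZVP//B3LYP-D3(BJ)/def2-SVP, in electronic energy in the gas phase, raises the barrier, counted from the minimum at the reactant end of the path, by 3.9 kcal/mol.

B: And the remaining level?

A: According to the calculation, going from B3LYP-D3(BJ)/def2-SVP to ωB97M-V/def2-TZVP//B3LYP-D3(BJ)/def2-SVP, in electronic energy in the gas phase, raises the barrier, counted from the minimum at the reactant end of the path, by 4.3 kcal/mol.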